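Which groups sit around the reacting atoms? The reactant `O=[c:2]1[o:6][c:9](-c2ccc(Br)cc2)[n:5][s:4]1` is a five-membered ring. C2 carries a carbonyl oxygen and is bonded to the ring atoms O6 and S4. C9 carries the bromophenyl group and is bonded to O6 and N5. N5 is bonded to S4, which closes the ring.

What do the drawn structures do to this ring? The whole change is `O=[c:2]1[o:6][c:9](-c2ccc(Br)cc2)[n:5][s:4]1>>O=[C:2]=[O:6].Brc1ccc([C:9]#[N+:5][S-:4])cc1`. The step drawn here, read from left to right, is a loss of carbon dioxide from a 1,3,4-oxathiazol-2-one to a nitrile sulfide. C9-O6 breaks and S4-C2 breaks. C2-O6 rises to a double bond. C2 leaves with both of its oxygens, and C9, N5 and S4 stay with the bromophenyl group.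

What would the structures alone lead one to anticipate? The forecaster reasoned that the ring was fairly stable, and it reasoned that both ring bonds would have to weaken substantially before the pull of forming carbon dioxide was felt. The forecaster expected the bromophenyl group to help somewhat by conjugating with the developing carbon-nitrogen triple bond. It reasoned that nothing should push the barrier dramatically lower because carbon dioxide would leave only late along the path.

The forecaster judged the formation of carbon dioxide to be strongly favourable. It expected the other fragment to be a high-energy dipole with a weak nitrogen-sulfur bond and separated charge. It expected the stabilisation of the ring to be lost as well. The forecaster concluded that the step should be uphill on electronic energy alone.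

How high is the climb in the calculation? The level is ωB97M-V/def2-TZVP//B3LYP-D3(BJ)/def2-SVP in the gas phase and the energies are given in electronic energy, unless something else is named; a barrier is counted from the reactant at its lowest located minimum. The saddle point lies at a barrier of 42.1 kcal/mol in electronic energy above the reactant at its lowest located minimum at ωB97M-V/def2-TZVP//B3LYP-D3(BJ)/def2-SVP in the gas phase. The blind forecast of 33.0 kcal/mol for the barrier in electronic energy above the reactant at its lowest located minimum at ωB97M-V/def2-TZVP//B3LYP-D3(BJ)/def2-SVP in the gas phase lies 9.1 kcal/mol under the calculated value.

What do other levels give on the same geometries? The barrier in electronic energy above the reactant at its lowest located minimum in the gas phase, always with the saddle point and the minima on both sides as optimised at B3LYP-D3(BJ)/def2-SVP, comes to 34.3 kcal/mol at B3LYP-D3(BJ)/def2-SVP, 35.1 kcal/mol at B3LYP/6-31G(d), 42.0 kcal/mol at M06-2X/6-31G(d), 41.2 kcal/mol at ωB97X-D/def2-SVP and 42.1 kcal/mol at ωB97M-V/def2-TZVP. Each of these can be held against the level that supplied the geometries. Set against B3LYP-D3(BJ)/def2-SVP, B3LYP/6-31G(d)//B3LYP-D3(BJ)/def2-SVP moves the barrier, counted from the reactant at its lowest located minimum, by 0.8 kcal/mol, which counts as about the same, both in electronic energy in the gas phase. Set against B3LYP-D3(BJ)/def2-SVP, M06-2X/6-31G(d)//B3LYP-D3(BJ)/def2-SVP raises the barrier, counted from the reactant at its lowest located minimum, by 7.7 kcal/mol, both in electronic energy in the gas phase. Set against B3LYP-D3(BJ)/def2-SVP, ωB97X-D/def2-SVP//B3LYP-D3(BJ)/def2-SVP raises the barrier, counted from the reactant at its lowest located minimum, by 6.9 kcal/mol, both in electronic energy in the gas phase.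

What does a continuum solvent do to the climb? Going from the gas phase to a conductor-like polarizable continuum model of acetonitrile at B3LYP-D3(BJ)/def2-SVP, in electronic energy, lowers the barrier, counted from the reactant at its lowest located minimum, by 1.1 kcal/mol. Going from the gas phase to the SMD (solvation model based on density) continuum model of acetonitrile at B3LYP-D3(BJ)/def2-SVP, in electronic energy, lowers the barrier, counted from the reactant at its lowest located minimum, by 1.5 kcal/mol. The same comparison runs for a second solvent. Going from the gas phase to a conductor-like polarizable continuum model of toluene at B3LYP-D3(BJ)/def2-SVP, in electronic energy, moves the barrier, counted from the reactant at its lowest located minimum, by 0.5 kcal/mol, which counts as about the same. Going from the gas phase to the SMD (solvation model based on density) continuum model of toluene at B3LYP-D3(BJ)/def2-SVP, in electronic energy, moves the barrier, counted from the reactant at its lowest located minimum, by 0.8 kcal/mol, which counts as about the same.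

Where does the step lead? The step shows a 17.8 kcal/mol reaction energy in electronic energy between the minima at the two ends of the path at ωB97M-V/def2-TZVP//B3LYP-D3(BJ)/def2-SVP in the gas phase. The calculation gives an 8.7 kcal/mol reaction energy in electronic energy between the minima at the two ends of the path at B3LYP-D3(BJ)/def2-SVP in the gas phase. The step also shows a 22.4 kcal/mol reaction energy in electronic energy between the separate, relaxed molecules of the two sides at ωB97M-V/def2-TZVP//B3LYP-D3(BJ)/def2-SVP in the gas phase. The blind forecast of 10.0 kcal/mol for the reaction energy in electronic energy between the separate, relaxed molecules of the two sides at ωB97M-V/def2-TZVP//B3LYP-D3(BJ)/def2-SVP in the gas phase lies 12.4 kcal/mol under the calculated value.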